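Which bonds have to be made and broken in `C[C:9]1=[CH:8][CH2:5][C:2](c2ncco2)=[CH:11][CH2:4]1>>C[c:9]1[cH:8][cH:5][c:2](-c2ncco2)[cH:11][cH:4]1.[H][H]`?

As drawn, from left to right, this step is a loss of dihydrogen from a cyclohexa-1,4-diene to an arene.

One bond has to be made, H5-H4, and two have to be broken, H5-C5 and C4-H4. On the left stands one molecule, a six-membered carbon ring with two drawn double bonds, C8-C9 and C11-C2. C5 and C4 are its two methylene carbons, para to each other; H5 is one of the two hydrogens on C5, and H4 is one of the two on C4. C5 has C8 and C2 as ring neighbours, and C4 has C11 and C9. C9 bears a methyl group. C2 bears an oxazole ring, joined through the oxazole carbon that lies between its nitrogen and its oxygen. On the right stand two molecules. One is dihydrogen, made of H5 and H4. The other is the arene, a benzene ring with the methyl group on C9 and the oxazole ring on C2. C5-C8, C5-C2, C9-C4 and C4-C11, drawn single on the left, gain double-bond character in that ring, where C5 and C4 each carry one hydrogen. C8-C9 and C11-C2, drawn double on the left, are arene ring bonds on the right.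

The energies are electronic, in the gas phase; a reaction energy is the difference between the separate, relaxed molecules of the two sides; only the level of the energy changes: the geometries are those of B3LYP-D3(BJ)/def2-SVP.

The reaction energy of this step is -0.8 kcal/mol at B3LYP/def2-SVP, 0.5 kcal/mol at B3LYP-D3(BJ)/def2-SVP; the shift is +1.3 kcal/mol; so the reaction energy changes sign with the level.

For this class (117 counted steps), shifts run from +1.2 kcal/mol to +1.9 kcal/mol in eight cases of ten, with a median of +1.3 kcal/mol; this step is among those counted and lies inside that span.

With a further step of this class in hand, add 1.3 kcal/mol to the value at B3LYP/def2-SVP, and the result estimates its reaction energy at B3LYP-D3(BJ)/def2-SVP, give or take 0.6 kcal/mol, as far as that span reaches from the median; it is the shift's spread that the margin measures: how near either level comes to the true value is another matter.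

Worked on this step, -0.8 kcal/mol plus 1.3 kcal/mol makes 0.5 kcal/mol: the value at B3LYP-D3(BJ)/def2-SVP, to the tenth.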